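The forecaster had the two drawn molecules, the cyclobutanone they give, the list of bonds that change, and the method to be used. It had no energy, no distance, no charge and no orbital from the calculation itself. To name the players: partner A is `O=[C:4]=[CH:3]F`, which bears C3 and C4, and partner B is `[CH:7]1=[CH:5]OCCC1`, which bears C5 and C7. In partner A the carbon C4 carries the carbonyl oxygen and is doubly bonded to C3, which bears the fluorine and one hydrogen. Partner B is a six-membered ring with one oxygen in it. That oxygen is attached to C5, and C5 is doubly bonded to C7. In the product, C3-C5 and C4-C7 are new bonds, a four-membered ring has closed, and it shares the C5 and C7 edge with the oxygen ring.

From these drawings the forecaster reasoned that C4 would be the carbon that accepts electrons. It thought that C7 would be the attacking end of the double bond. The forecaster argued that positive charge growing on C5 would be steadied by the ring oxygen next to it, and that the negative charge on the other fragment would spread toward the carbonyl oxygen. The forecaster therefore expected C4-C7 to be clearly shortened at the saddle point without yet being a full bond. It expected C3-C5 to be still very long there. On the barrier, the forecaster reasoned that the fluorine should sharpen the appetite of C4 for electrons, and that the ring oxygen should make the double bond a willing giver. The climb from the complex was thought to be low for a ring closure of this kind. As to the look of the saddle point, the forecaster judged that the four-membered ring would be far from closed, so it guessed an early transition state.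

Now to the optimised saddle point, starting with the geometry. The bond to the carbonyl carbon comes out as C4-C7 at 1.93 Å at the transition state, against C4-C7 at 1.54 Å at the product end of the path. For this distance, the blind forecast of 1.95 Å for C4-C7 at the transition state is 0.02 Å longer than the calculated value and counts as a hit. The other new bond is found as C3-C5 at 2.76 Å, and in the finished ring the calculation has C3-C5 at 1.57 Å at the product end of the path. The blind forecast of 2.70 Å for C3-C5 at the transition state is 0.06 Å shorter than the calculated value and counts as a hit.

Distances are one way to see how far each bond has come; bond orders are another. A word on definitions: charges are IAO charges and bond orders are Wiberg bond orders in the IAO basis, at B3LYP-D3(BJ)/def2-SVP. By that count, C4-C7 has made 47% of its change in bond order at the transition state, while C3-C5 has made 9% of its change in bond order. The two double bonds that are used up show a C3-C4 bond order of 1.52 and a C7-C5 bond order of 1.33. Over both new bonds, the two forming bonds have made 28% of their change in bond order on average. On where the saddle point lies along the way, the blind forecast that the transition state would be early holds: the saddle point is early.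

The shape of the path is the next thing a bench chemist asks about, meaning whether something can be trapped on the way. In the calculation, the path runs in two stages through a single transition state, with no minimum between them.

That leaves the energies, and the convention comes with them: unless something else is named, an energy here is an electronic energy at ωB97M-V/def2-TZVP on geometries from B3LYP-D3(BJ)/def2-SVP in the gas phase, and a barrier is counted from the complex of the two partners. The ring closure ends with a -29.7 kcal/mol reaction energy in electronic energy between the minima at the two ends of the path at ωB97M-V/def2-TZVP//B3LYP-D3(BJ)/def2-SVP in the gas phase. The climb to the saddle point is a barrier in electronic energy above the complex of the two partners at ωB97M-V/def2-TZVP//B3LYP-D3(BJ)/def2-SVP in the gas phase that comes to 7.6 kcal/mol. Set against this number, the blind forecast of 13.0 kcal/mol for the barrier in electronic energy above the complex of the two partners at ωB97M-V/def2-TZVP//B3LYP-D3(BJ)/def2-SVP in the gas phase lies 5.4 kcal/mol over the calculated value.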